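Seeing `C([CH:9]=[CH2:5])N1CCN(C(=S)SCCSC(=S)N2CCN(CC=C)CC2)CC1.C1CCCCC1[C:1]#[N+:8][O-:2]>>[C:1]1(C2CCCCC2)[CH2:5][C@H:9]([O:2][N:8]=1)CN1CCN(C(SCCSC(=S)N2CCN(CC2)CC=C)=S)CC1`, the forecaster pictured a single addition of the nitrile oxide across one terminal allyl double bond. As drawn, the step is a cycloaddition of a nitrile oxide to a terminal alkene. The product carries a new five-membered ring, and the second allyl group of the substrate stands unchanged. The forecaster saw the structures, the bonds that change, the method and what was asked, and no number.

The forecaster judged the alkene to be essentially unactivated. It reasoned that a methylene group insulated the piperazine nitrogen from the double bond, leaving only a mild inductive effect. The dithiocarbamate units were thought to lie too remote to act except through weak dispersion contact with the nitrile oxide. The forecaster expected a cost because the nitrile oxide would have to bend from linear and the alkene would have to begin to pyramidalize. Early bonding should offset much of that cost. The forecaster reasoned that the large flexible substrate and the cyclohexyl ring would gain some dispersion attraction, and that this would bring the barrier a little under that of the smallest model pairs. As to the geometry, the forecaster expected C5-C1 to be the more advanced of the two new bonds, since C1 and the unhindered terminus C5 should overlap well. The forecaster expected less progress at C9-O2, since the substituted carbon C9 should be more hindered and the oxygen attack less advanced.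

The origin of both geometries and energies is OrbMol v2, which is a neural network potential. The potential approximates ωB97M-V with def2-TZVPD. Geometries and energies both carry a correction from a small network taught on similar steps at the potential's target DFT level. Gas-phase electronic energy is meant, measured from the separate molecules. How high does the step stand? The computation finds an activation barrier of 10.9 kcal/mol. The blind guess of 10.0 kcal/mol for the barrier ended up 0.9 kcal/mol too low. The overall change comes with an energy of reaction of -51.9 kcal/mol between the separated, relaxed molecules of both sides. The barrier comes from a single starting conformer.

The charges and the Wiberg bond orders are those of GFN2-xTB. For the two new bonds, the transition state has a bond order of 0.27 for C5-C1 in the transition structure and a bond order of 0.18 for C9-O2. Inside the reacting partners, the saddle point has a bond order of 1.69 for C5-C9, a bond order of 2.11 for C1-N8 and a bond order of 1.35 for N8-O2. The product has C5-C1 of length 1.50 Å at the path's end and a C9-O2 distance of 1.45 Å at the product end. The optimised saddle point itself has a C5-C1 distance of 2.16 Å at the saddle point. The forecast of 2.22 Å for C5-C1 lay 0.06 Å too long. The carbon-oxygen partner comes out with C9-O2 measuring 2.32 Å in the transition state. The forecast of 2.40 Å for C9-O2 ended up 0.08 Å too long.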